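`CO[C@@:5]1(c2ccncc2)[CH:7]=[CH:1][C:9]1=O`

The question is how high the barrier to opening this substituted four-membered ring stands, and which numbers can be quoted as that barrier. C5, the ring carbon next to the carbonyl carbon C9, carries a methoxy group and a pyridyl ring, while C7 and C1 carry one hydrogen each and share the ring double bond. The step as drawn is `CO[C@@:5]1(c2ccncc2)[CH:7]=[CH:1][C:9]1=O>>CO/[C:5](c1ccncc1)=[CH:7]/[CH:1]=[C:9]=O`. The step drawn here, read from left to right, is an electrocyclic ring opening of a cyclobutenone to a vinylketene. The C9-C5 bond breaks, C9-C1 rises to a double bond, C7-C5 rises to a double bond, and C1-C7 drops to a single bond. The carbonyl carbon C9 ends as the central carbon of the ketene, and C5 keeps both of its groups on a new double bond.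

The forecaster reasoned that the lone pair of the methoxy oxygen would weaken the C9-C5 bond as that bond stretched. The forecaster judged that the methoxy group would turn outward and the pyridyl ring inward. The forecaster judged both senses of rotation favourable. It expected a barrier below that of an unsubstituted cyclobutenone. On the energy of the product, the forecaster reasoned that a ketene would cost more than opening the ring repays. It expected both groups to favour the extended conjugation of the open chain over the ring carbon they left. The forecaster still expected the product to lie above the reactant.

Energies are given in electronic energy at ωB97M-V/def2-TZVP//B3LYP-D3(BJ)/def2-SVP in the gas phase, unless something else is named, and a barrier is counted from the minimum at the reactant end of the path. The opening of the ring faces a barrier in electronic energy above the minimum at the reactant end of the path at ωB97M-V/def2-TZVP//B3LYP-D3(BJ)/def2-SVP in the gas phase that comes to 25.0 kcal/mol. The blind forecast of 26.0 kcal/mol for the barrier in electronic energy above the minimum at the reactant end of the path at ωB97M-V/def2-TZVP//B3LYP-D3(BJ)/def2-SVP in the gas phase was 1.0 kcal/mol too high, which counts as a hit.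

The same saddle point can also be taken to other levels of theory. With the saddle point and the minima on both sides kept as optimised at B3LYP-D3(BJ)/def2-SVP, the barrier in electronic energy above the minimum at the reactant end of the path in the gas phase comes to 19.8 kcal/mol at B3LYP-D3(BJ)/def2-SVP, 18.7 kcal/mol at B3LYP-D3(BJ)/def2-TZVP, 25.0 kcal/mol at M06-2X/6-31G(d), 22.5 kcal/mol at PBE0-D3(BJ)/def2-SVP and 25.0 kcal/mol at ωB97M-V/def2-TZVP. Beside the geometry's own level, going from B3LYP-D3(BJ)/def2-SVP to B3LYP-D3(BJ)/def2-TZVP//B3LYP-D3(BJ)/def2-SVP, in electronic energy in the gas phase, lowers the barrier, counted from the minimum at the reactant end of the path, by 1.1 kcal/mol. In the second comparison, going from B3LYP-D3(BJ)/def2-SVP to M06-2X/6-31G(d)//B3LYP-D3(BJ)/def2-SVP, in electronic energy in the gas phase, raises the barrier, counted from the minimum at the reactant end of the path, by 5.1 kcal/mol. In the third, going from B3LYP-D3(BJ)/def2-SVP to PBE0-D3(BJ)/def2-SVP//B3LYP-D3(BJ)/def2-SVP, in electronic energy in the gas phase, raises the barrier, counted from the minimum at the reactant end of the path, by 2.6 kcal/mol.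

What remains is where the step leads. The ring opening has a reaction energy of -5.1 kcal/mol in electronic energy between the minima at the two ends of the path at ωB97M-V/def2-TZVP//B3LYP-D3(BJ)/def2-SVP in the gas phase. The blind forecast of 4.0 kcal/mol for the reaction energy in electronic energy between the minima at the two ends of the path at ωB97M-V/def2-TZVP//B3LYP-D3(BJ)/def2-SVP in the gas phase was 9.1 kcal/mol too high. The same step shows a reaction energy of -9.6 kcal/mol in electronic energy between the minima at the two ends of the path at B3LYP-D3(BJ)/def2-SVP in the gas phase.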